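`Fc1ccccc1[C:10]#[N+:8][CH-:9]/[CH:3]=[CH:4]\[CH3:7]`

The bonds to be made and broken, H7-C10 and H7-C7, are read off the drawn reaction `Fc1ccccc1[C:10]#[N+:8][CH-:9]/[CH:3]=[CH:4]\[CH3:7]>>Fc1ccccc1/[CH:10]=[N:8]/[CH:9]=[CH:3]\[CH:4]=[CH2:7]`. H7-C10 forms and H7-C7 breaks. The step drawn here, read from left to right, is a [1,6] shift of hydrogen from a methyl group, cis to the dipole on the far carbon of the vinyl group, to the nitrile carbon of a C-vinyl nitrile ylide, giving a 2-azatriene. The hydrogen H7 starts on the methyl carbon C7 and ends on C10, the carbon that bears the fluorinated benzene ring; the fluorine stands on the ring atom next to the one joined to C10. The two carbons C7 and C10 are linked through C4, C3, C9 and N8. In the reactant C9 carries the formal negative charge and N8 the formal positive charge, and C10 is triply bonded to N8, while the product has neutral atoms throughout and a carbon-nitrogen double bond at C10. The drawn structures also rewrite the chain: C7-C4 rises to a double bond, C4-C3 drops to a single bond and C3-C9 rises to a double bond.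

What stands open is the passage of the hydrogen: how long are the two bonds to H7 at the saddle point, how far has each come, and what charge does H7 carry on its way? The bond orders are of Wiberg's kind, in the IAO basis and the charges are IAO charges, at B3LYP-D3(BJ)/def2-SVP. The optimised structure has H7-C10 at 1.45 Å and H7-C7 at 1.28 Å at the transition state. The ends of the path supply the reference, with H7-C7 measuring 1.10 Å at the reactant end of the path and H7-C10 measuring 1.10 Å at the product end of the path. In bond order, the saddle point has a bond order of 0.37 for H7-C10 at the transition state and a bond order of 0.56 for H7-C7. As for progress, H7-C10 stands at 40% of its change in bond order, and H7-C7 stands at 42% of its change in bond order. At the transition state, H7-C7 and H7-C10 are about equally far along, with a synchronicity of 0.98 at the transition state. The saddle point is central, and along the path the bonds change in one stage. The chain holds a bond order of 1.25 for C7-C4 at the transition state and a bond order of 1.28 for C3-C9. Next to them stand a bond order of 1.58 for C4-C3 and a bond order of 1.44 for C9-N8.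

For the charges, the calculation places 0.13 e on H7 at the reactant end of the path and 0.13 e on H7 at the transition state. C7 shows -0.39 e on C7 at the reactant end of the path and -0.36 e on C7 at the transition state. C10 shows -0.05 e on C10 at the reactant end of the path and 0.01 e on C10 at the transition state.

How high is the climb, and where does the step end? Unless something else is named, an energy here is an electronic energy at ωB97M-V/def2-TZVP on geometries from B3LYP-D3(BJ)/def2-SVP in the gas phase and a barrier is counted from the reactant at its lowest located minimum. Level after level on the same structures (the saddle point and the minima on both sides, from B3LYP-D3(BJ)/def2-SVP), the barrier in electronic energy above the reactant at its lowest located minimum in the gas phase reads 11.6 kcal/mol at B3LYP-D3(BJ)/def2-SVP, 15.5 kcal/mol at M06-2X/def2-TZVP, 11.5 kcal/mol at PBE0-D3(BJ)/def2-TZVP, 14.1 kcal/mol at ωB97X-D/def2-TZVP and 14.5 kcal/mol at ωB97M-V/def2-TZVP. What does a continuum around the molecule do to that figure? At B3LYP-D3(BJ)/def2-SVP, in electronic energy, the SMD (solvation model based on density) continuum model of acetonitrile in place of the gas phase raises the barrier, counted from the reactant at its lowest located minimum, by 1.6 kcal/mol. At B3LYP-D3(BJ)/def2-SVP, in electronic energy, the SMD (solvation model based on density) continuum model of toluene in place of the gas phase raises the barrier, counted from the reactant at its lowest located minimum, by 1.1 kcal/mol. The step ends with a -29.9 kcal/mol reaction energy at ωB97M-V/def2-TZVP//B3LYP-D3(BJ)/def2-SVP in the gas phase, in electronic energy, between the reactant and the product, each at its lowest located minimum.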